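Begin at the reactant end of the path, before any bond has started to change. What do you have in front of you? Two molecules, and the whole step as drawn is `C=[C:8]=[O:6].O=[C:9]=[CH:4]Br>>C=[C:8]1[O:6][C:9](=O)[C@@H:4]1Br`. As drawn, from left to right, this step is a [2+2] cycloaddition of two ketenes to a 4-alkylidene beta-lactone (the diketene type).

Take the two molecules one at a time. The one on the left is the parent ketene: a methylene end, then C8, then O6, with a double bond on each side of C8. O6 is a terminal oxygen and carries nothing else. The one on the right is a ketene as well, and its chain runs from an unlabelled oxygen through C9 to C4, with a double bond on each side of C9. What does it bear at its reacting atoms? C4 carries one bromine and one hydrogen. C9 carries its oxygen and C4, and nothing else.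

Now, which bonds change? Two new bonds form. C4-C8 forms, joining a carbon of one ketene to a carbon of the other. C9-O6 forms, joining a carbon of the right-hand ketene to the oxygen of the left-hand one. C4-C9 drops to a single bond, and C8-O6 drops to a single bond. Does either of those two break outright? No: both stand as single bonds in the product. You should also note what stays as drawn. The double bond from the methylene carbon to C8 stands on both sides of the arrow, and so does the double bond from C9 to its unlabelled oxygen.

And at the product end? The product is drawn with a four-membered ring of three carbons and one oxygen. Walk round it from C4: to C8, to O6, to C9, and back to C4. C8 carries the methylene group outside the ring. C9 carries its oxygen as a carbonyl group, and with O6 beside it that makes the lactone. C4 still bears the bromine and the hydrogen, and it has C8 and C9 as its neighbours, so it is a stereocentre as drawn.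

A bond's progress is the share made of its change in Wiberg bond order from end to end of the path; the energies, electronic, in the gas phase, at B3LYP-D3(BJ)/def2-SVP, count from the complex of the two partners. 21.9 kcal/mol up to the saddle point, -25.9 kcal/mol from end to end of the path. The saddle point in numbers: C4-C8 1.81 Å (bond order 0.53) and C9-O6 2.40 Å (bond order 0.12). The 251 steps of its class, computed alike, have a median of 33% for how far the two forming bonds have come at the saddle point, and eight of ten lie between 26% and 44%; here it is 33% on the mean: this step lies inside that span. Of these steps the half with a reaction energy of -30.8 kcal/mol or under has its saddle points at a median of 28%, the other half at 39%: in this class the bonds have come less far at the saddle points of the more downhill steps; this step is of the less downhill half. Three classes, computed alike and ordered by their median reaction energies, each with that median and, behind it, the median of how far the bonds have come at its saddle points: a 1,3-dipolar cycloaddition of an azomethine ylide to an alkyne, 123 steps: -67.2 kcal/mol, 21%; this step's class, 251 steps: -30.8 kcal/mol, 33%; a 1,5-electrocyclisation of a vinyldiazo compound to a 3H-pyrazole, 58 steps: -2.4 kcal/mol, 41%. Over the steps of this step's class the bond in C4-C8's place is the further along at the saddle point in 97 of every 100, the one in C9-O6's place in 0; in 3 the two are level or no call can be made; in this step C4-C8 is the further along. Within 11 points of the median of this step's class: there lie eight of ten or more of its steps, and so much a next step of the class has to allow for; less far the more downhill that next step is. At the more reliable ωB97M-V/def2-TZVP the median reaction energy for the 1,5-electrocyclisation of a vinyldiazo compound to a 3H-pyrazole would be about -9 kcal/mol in place of -2.4 kcal/mol.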